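`C=C[N:7]=[N+:4]=[N-:6].CC/[CH:5]=[CH:1]/C=O>>C=C[N:7]1[N:4]=[N:6][C@H:5](CC)[C@H:1]1C=O`

`C[N:7]=[N+:4]=[N-:6].CC/[CH:5]=[CH:1]/C=O>>CC[C@@H:5]1[N:6]=[N:4][N:7](C)[C@H:1]1C=O`

The two reactions shown share their class: either one, taken from left to right as drawn, is a 1,3-dipolar cycloaddition of an azide to an alkene.

Apart from handedness, the two drawings differ at one place: N7 carries a vinyl group in the vinyl member and a methyl group in the methyl member. The products are drawn with mirror-image configurations at C1 and C5, but the hand is arbitrary: each reaction gives both enantiomers. On the left-hand side of each reaction stand two separate molecules: the azide, with its chain of nitrogens N7, N4 and N6, and an unsaturated aldehyde whose carbon-carbon double bond joins C1 to C5. C1 carries the aldehyde group and C5 the ethyl group. On the right-hand side stands one molecule, with a ring of five atoms running N7, N4, N6, C5, C1. That ring holds two bonds that the left-hand side does not have: N7-C1 and N6-C5. The C1-C5 double bond drops to a single bond, and the N7-N4 double bond drops to a single bond. The formal charges on N4 and N6 are gone on the right-hand side. The changed group stands directly on N7 on each side: on the left-hand side on the end nitrogen of the azide, on the right-hand side on the ring nitrogen that carries the N7-C1 bond.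

The same structures, optimised at B3LYP-D3(BJ)/def2-SVP, are used for both kinds of energy, and the harmonic frequencies come from that level; the level B3LYP-D3(BJ)/def2-SVP and the gas phase are common to the four reaction energies; for both members the reaction energy is taken between the separate, relaxed molecules of the two sides, right-hand side less left-hand side; lower means more negative or less positive, and a lower member is named only where the two differ by more than 1.0 kcal/mol; each free energy is that of ideal gases at 1 atm and 298.15 K; two molecules end as one in both reactions: translation and rotation are given up for vibration, a loss of entropy that the free energy counts and the electronic energy does not.

The vinyl member has a reaction energy of -25.8 kcal/mol in electronic energy, the methyl member one of -24.9 kcal/mol; the two differ by 0.9 kcal/mol: too close to call.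

Taken in free energy, the reaction energy is -9.3 kcal/mol in the vinyl member's case and -7.9 kcal/mol in the methyl member's: the vinyl member is lower in reaction energy by 1.4 kcal/mol.

Run the methyl member's reaction forwards and the vinyl member's backwards, on paper: the energy of that exchange is the methyl member's reaction energy less the vinyl member's.

On going from electronic energy to free energy the reaction energy of the vinyl member shifts by +16.5 kcal/mol, the one of the methyl member by +17.0 kcal/mol; with its sign, the difference is +0.9 kcal/mol before and +1.4 kcal/mol after the change, 0.5 kcal/mol apart.

For 490 counted pairs from 505 reactions of the class, a reaction energy shifts by 17.6 kcal/mol in the median, a difference by 0.4 kcal/mol (sizes only); eight in ten differences change by 0.7 kcal/mol at most; ranking is possible in electronic energy for 350 pairs: in free energy the ranking comes out the same in 320, opposite in 1, too close to call in 29; this pair is one of the pairs counted for the class.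

If a further pair from the class is to be judged, no correction is applied: the difference in electronic energy is taken over in free energy, and eight times out of ten that misses by 0.7 kcal/mol or less; in 320 of the 350 ranked pairs the lower member stays the same; for a single reaction energy the median shift is 17.6 kcal/mol: at least twice a difference's 0.4 kcal/mol; the counts compare one setting with the other and give no verdict on the harmonic treatment.

For this pair the rule is off by 0.5 kcal/mol, a miss within the 0.7 kcal/mol that covers eight pairs in ten; and a ranking is possible in free energy (the vinyl member lower) but not in electronic energy.

How often such an estimate holds was counted on some computed cases of the class; for further cases it may hold less often.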